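Notes to self on this fork. Both paths start from the same two structures: the diazo compound `CC[CH:4]=[N+:1]=[N-:6]` and the alkyne `C[C:8]#[C:7]c1ccccn1`. In the diazo compound the chain runs C4, N1, N6: C4 carries the ethyl group and N6 is the terminal nitrogen. In the alkyne, C7 and C8 are the two carbons of the triple bond: C7 carries the pyridine ring and C8 carries the methyl group. Each end of the chain has to bond to one alkyne carbon, and the two paths pair them in opposite ways.

Path 2 is drawn as `CC[CH:4]=[N+:1]=[N-:6].C[C:8]#[C:7]c1ccccn1>>CC[C@@H:4]1[N:1]=[N:6][C:8](C)=[C:7]1c1ccccn1`. Here C4-C7 forms and N6-C8 forms. The carbon with the pyridine ring ends up next to C4, the carbon that bears the ethyl group, and the carbon with the methyl group ends up on N6.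

Path 1 is drawn as `CC[CH:4]=[N+:1]=[N-:6].C[C:8]#[C:7]c1ccccn1>>CC[C@@H:4]1[N:1]=[N:6][C:7](c2ccccn2)=[C:8]1C`. Here C4-C8 forms and N6-C7 forms. The carbon with the methyl group now sits next to C4, and the carbon with the pyridine ring sits on N6.

Either way a ring of five atoms closes, made of C4, N1, N6, C7 and C8. As drawn, each product has a double bond between N1 and N6, another between C7 and C8, and a single bond between C4 and N1. The two products are therefore the same ring with the methyl group and the pyridine ring swapped.

Open questions to carry along. How far do the two paths resemble each other on the way to their transition states? Where do they part? How high is each barrier, and by how much do the two differ?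

Start with what the paths share. On both, the reacting atoms at the transition state form a ring of five atoms. By bond order is meant the Wiberg bond order in the IAO basis, by charge the IAO charge, at B3LYP-D3(BJ)/def2-SVP. For the position along the path, the transition state is early in both paths. Next, the forming bonds and C4: the two paths are about the same in the mean share of their change in bond order that the two forming bonds have made and the charge on C4, all at the transition state.

Now for where the pairings part. How evenly do the two new bonds develop on each path? In the calculation, the synchronicity at the transition state of path 1, 0.71, is smaller than that at the transition state of path 2, 0.85.

Then the charges on the alkyne carbons, each of which has a different partner on the two paths. The optimised structure on path 2 carries C7 with a charge of -0.11 e at the transition state of path 2 and C8 with a charge of -0.05 e. The one on path 1 carries C8 with a charge of -0.05 e at the transition state of path 1 and C7 with a charge of -0.09 e.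

N6 is the atom to keep an eye on. Its partner is C8 on path 2 and C7 on path 1. Set next to each other, the charge on N6 at the transition state of path 1, -0.09 e, is more positive than that at the transition state of path 2, -0.13 e.

Time for energies. The level is ωB97M-V/def2-TZVP//B3LYP-D3(BJ)/def2-SVP in the gas phase, the energies are given in electronic energy and a barrier is counted from the separated molecules, unless something else is named. The two ring products come up here, as each one sits at its own depth below the starting pair. How do those two depths compare? The reaction energy in electronic energy between the separate, relaxed molecules of the two sides at ωB97M-V/def2-TZVP//B3LYP-D3(BJ)/def2-SVP in the gas phase on path 2, -61.8 kcal/mol, and that on path 1, -61.5 kcal/mol, are about the same.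

Now the two transition states, both measured against the same starting pair. Going from path 2 to path 1 raises the barrier in electronic energy above the separated molecules at ωB97M-V/def2-TZVP//B3LYP-D3(BJ)/def2-SVP in the gas phase by 3.1 kcal/mol, from 12.1 kcal/mol to 15.2 kcal/mol. On these barriers, path 2 is favoured over path 1, of the paths computed. The method used for the geometries has its own numbers for the same two structures: the barrier in electronic energy above the separated molecules at B3LYP-D3(BJ)/def2-SVP in the gas phase on path 1, 11.9 kcal/mol, is higher than that on path 2, 8.1 kcal/mol.

Does the charge on N6 go along with the barrier here?

In this pair the lower barrier in electronic energy above the separated molecules at ωB97M-V/def2-TZVP//B3LYP-D3(BJ)/def2-SVP in the gas phase goes with the more negative charge on N6 at the transition state.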